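The drawn reaction `COC(=O)[C:5]#[N+:9][N-:2]C.C1COC([C:4]#[N:7])O1>>COC(=O)[c:5]1[n:9][n:2](C)[c:4](C2OCCO2)[n:7]1` has to make two bonds, C5-N7 and N2-C4.

The step drawn here, read from left to right, is a 1,3-dipolar cycloaddition of a nitrile imine to a nitrile.

The nitrile imine `C[N-:2][N+:9]#[C:5]C(=O)OC` has C5, N9 and N2 in a chain. C5 is joined by a triple bond to N9, which bears the formal positive charge, and N9 is joined by a single bond to N2, which bears the formal negative charge. A methyl group stands on N2, and a methyl ester group stands on C5 through its carbonyl carbon. The nitrile `[N:7]#[C:4]C1OCCO1` consists of a cyano group, with C4 triple-bonded to N7, on a dioxolane ring, a five-membered ring of three carbons and two oxygens. C4 is attached to the ring carbon that lies between the two oxygens. The product `COC(=O)[c:5]1[n:7][c:4](C2OCCO2)[n:2](C)[n:9]1` is a neutral triazole, whose five-membered ring runs through C5, N9, N2, C4 and N7 and holds three nitrogens and two carbons. The new bond C5-N7 joins the nitrile nitrogen to the carbon that bears the ester group, and the new bond N2-C4 joins the methylated nitrogen to the carbon that bears the dioxolane ring. No pair of bonded atoms is parted on the product side: C5-N9 and N7-C4, drawn as triple bonds in the reactants, stand as ring bonds in the triazole. The formal charges on N9 and N2 are gone in the product.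

All energies are electronic energies in the gas phase; the geometries come from B3LYP-D3(BJ)/def2-SVP and stay the same at both levels; a reaction energy is the difference between the separate, relaxed molecules of the two sides. The reaction energy of this step is -86.3 kcal/mol at M06-2X/def2-TZVP, -89.2 kcal/mol at ωB97M-V/def2-TZVP; that is a shift of -2.9 kcal/mol. In this class, with 63 steps counted, the shift has a median of -2.6 kcal/mol, eight of ten from -3.4 kcal/mol to -1.9 kcal/mol; this step is among those counted and lies inside that span. Given a further step of the class, the class's rule gives its reaction energy at ωB97M-V/def2-TZVP as the one at M06-2X/def2-TZVP less 2.6 kcal/mol, with a margin of 0.8 kcal/mol (how far the span above reaches from its median); that margin is on the change of level alone. For this step the rule yields -86.3 kcal/mol less 2.6 kcal/mol, that is -88.9 kcal/mol, where ωB97M-V/def2-TZVP gives -89.2 kcal/mol; the difference, 0.3 kcal/mol, is inside the margin.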